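`C[CH:4]=[O:3].N[C:1](N)=[CH2:9]`

Which bonds have to be made between C4, O3, C1 and C9, and which double bonds have to become single? Here is the reaction as drawn: `C[CH:4]=[O:3].N[C:1](N)=[CH2:9]>>C[CH:4]1[O:3][CH2:9][C:1]1(N)N`. A carbon-carbon bond forms, a carbon-oxygen bond forms, a carbon-carbon double bond becomes a single bond and a carbon-oxygen double bond becomes a single bond: this step and the other members of its class, steps that start from two molecules, taken from a public data set and computed anew, share this pattern of bonds. The class takes in which changing bonds share an atom and leaves out all else in a structure; in size the members go up to 10 non-hydrogen atoms.

Now put names to what you see. One molecule is acetaldehyde: C4 is its carbonyl carbon, carrying a methyl group and one hydrogen, and O3 is its carbonyl oxygen, bonded to C4 alone. The other molecule is an alkene with two amino groups on one carbon: that carbon is C1, and the far end of the double bond, C9, is a methylene end carrying two hydrogens. What has to happen between them? C4-C1 forms, joining the carbonyl carbon to the carbon with the amino groups. O3-C9 forms, joining the oxygen to the methylene end. C1-C9 drops to a single bond, and C4-O3 drops to a single bond. How many atoms make up the ring at the saddle point? Four: the reacting atoms C4, O3, C9 and C1. And what is new in the product? You now have an oxetane, a four-membered ring of one oxygen and three carbons, in which O3 bears two carbons, C4 the methyl group and a hydrogen, C1 the two amino groups, and C9 two hydrogens.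

Barriers from the separated molecules, in electronic energy, in the gas phase, on geometries optimised at B3LYP-D3(BJ)/def2-SVP. Between M06-2X/def2-TZVP and ωB97M-V/def2-TZVP this step's barrier moves by -0.8 kcal/mol: from 73.1 kcal/mol to 72.3 kcal/mol. Over 193 steps of the class, computed alike, that change has a median of -1.5 kcal/mol; its middle eight tenths run from -2.3 kcal/mol to -0.9 kcal/mol: this step lies over the upper end of that span. For a next step computed alike expect the barrier at ωB97M-V/def2-TZVP within 0.8 kcal/mol of its barrier at M06-2X/def2-TZVP plus the class's median: the sum lay that near in eight of ten or more of the steps counted. Left as it stands, this step's 73.1 kcal/mol at M06-2X/def2-TZVP lies 0.8 kcal/mol from its barrier at ωB97M-V/def2-TZVP; with the median added the sum reads 71.6 kcal/mol and misses by 0.7 kcal/mol: within the allowance; that allowance is the span's longer side from the median: a step can lie beyond the end nearer the median and within the allowance. This step is itself among the 193 steps counted.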